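`CC(C)Oc1cccc([C:10]2=[CH:4][C:1](=[O:7])[C:5](=[O:8])[O:3]2)c1`

What has to be made and broken at O3-C5, C5-C1, O3-C10, C4-C10 and C1-C4 in `CC(C)Oc1cccc([C:10]2=[CH:4][C:1](=[O:7])[C:5](=[O:8])[O:3]2)c1>>CC(C)Oc1cccc([C:10]([CH:4]=[C:1]=[O:7])=[O:3])c1.[C-:5]#[O+:8]`?

The step drawn here, read from left to right, is a loss of carbon monoxide from a furan-2,3-dione to an alpha-oxoketene.

Two bonds break: O3-C5 and C5-C1. Both belong to one carbon, C5, which carries O8 as a carbonyl oxygen. No pair of atoms that stands apart in the reactant is joined in the products. What is made lies between atoms that are already bonded, as added bond order.

What does the reactant look like around those bonds? Its ring has five atoms: O3, C10, C4, C1 and C5, in that order around the ring. O3 is the ring oxygen, joined by single bonds to C10 and C5. C10 and C4 share the one carbon-carbon double bond of the ring, and C4 bears one hydrogen. C1 and C5 are neighbouring carbonyl carbons, with O7 on C1 and O8 on C5.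

What sits at these atoms beyond the ring? C10 bears a phenyl ring, and that phenyl ring carries an isopropoxy group meta to C10. C1 and C5 bear nothing beyond their ring neighbours and their oxygens.

What is new in the products? O3-C10 rises to a double bond, and C10 is now a ketone carbon between the phenyl ring and C4. C4-C10 drops to a single bond and C1-C4 rises to a double bond: C4 keeps its hydrogen, and C1 now bears double bonds to both C4 and O7, the ketene end of the chain. C5-O8 rises to a triple bond, and these two atoms stand apart as carbon monoxide, drawn with a formal negative charge on C5 and a formal positive charge on O8.

B3LYP-D3(BJ)/def2-SVP for energies, geometries and harmonic frequencies alike, an ideal gas at 298.15 K and 1 atm; in this class one molecule passes through the saddle point, and barriers count from the reactant at its lowest located minimum. A Gibbs free energy of activation adds to the electronic barrier the changes in zero-point energy, thermal enthalpy and, times minus the temperature, entropy. 29.5 kcal/mol in electronic energy, 24.9 kcal/mol in free energy: a correction of -4.6 kcal/mol. By itself the entropy term is -2.5 kcal/mol: on one molecule's way to the saddle point, translation and nearly all rotation stay as they were. Over 313 counted reactions of the class: a median of -4.0 kcal/mol, -4.5 kcal/mol to -3.2 kcal/mol for four in five; here it lies under that range. A margin of 0.8 kcal/mol around the electronic barrier less 4.0 kcal/mol took in at least four in five of these reactions: keep it for a further reaction. What the median correction gives here, 25.5 kcal/mol, misses the computed 24.9 kcal/mol by 0.6 kcal/mol: inside the margin; the margin is the longer of that range's two sides from the median, so a reaction beyond the end nearer the median can still lie inside it.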